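`CC(=O)[C:2]#[N+:4][O-:8].OC[C:5]#[CH:9]`

The ring of atoms in which the bonds change has five members: C2, N4 and O8 come from one molecule, C5 and C9 from the other, in the reaction `CC(=O)[C:2]#[N+:4][O-:8].OC[C:5]#[CH:9]>>CC(=O)[c:2]1[n:4][o:8][c:5](CO)[cH:9]1`. As drawn, from left to right, this step is a 1,3-dipolar cycloaddition of a nitrile oxide to an alkyne. In the nitrile oxide `CC(=O)[C:2]#[N+:4][O-:8]`, the unit of C2, N4 and O8 has a formal positive charge on N4 and a formal negative charge on O8, and an acetyl group stands on C2. The alkyne `OC[C:5]#[CH:9]` has a triple bond between C5, which bears a hydroxymethyl group, and C9, which bears a hydrogen. The product `CC(=O)[c:2]1[n:4][o:8][c:5](CO)[cH:9]1` is one neutral molecule, an isoxazole. Two bonds are new on the product side. C2-C9 joins the carbon end of the nitrile oxide to the hydrogen-bearing alkyne carbon. O8-C5 joins the oxygen end of the nitrile oxide to the alkyne carbon with the hydroxymethyl group. No link between two atoms is gone in the drawing. C2-N4 and C9-C5 are triple bonds on the reactant side, and in the product each is a ring bond, drawn as a double bond in a Kekulé form. The formal charges on N4 and O8 are absent from the product as drawn. C9, with its hydrogen, stands in the ring between the two carbons that carry the substituents. The class is one in which two molecules become one; the geometries, the harmonic frequencies and the energies all come from one level, B3LYP-D3(BJ)/def2-SVP in the gas phase; both reaction energies are differences between the separate, relaxed molecules of the two sides, product side less reactant side; free energies are for ideal gases at 298.15 K, each species at 1 atm. In electronic energy the reaction energy is -86.2 kcal/mol, in free energy -67.7 kcal/mol: this step's correction comes to +18.5 kcal/mol. By itself the entropy term is +15.1 kcal/mol: of two molecules' translation and rotation only one molecule's is left in the product; the remaining +3.4 kcal/mol of the correction comes from zero-point energy and thermal enthalpy. Taking every class together, over 22,021 computed steps in which two molecules become one, none larger than 28 non-hydrogen atoms, the correction has a median of +18.1 kcal/mol, and four in five lie between +16.1 kcal/mol and +19.7 kcal/mol; so a step of no known class is estimated by its electronic reaction energy plus 18.1 kcal/mol, with 2.0 kcal/mol as the margin. That count is mostly of cycloadditions, though, and a whole class of any kind can lie outside its margin, often at about 15 kcal/mol. For the 231 steps counted in this class alone the correction has a median of +18.6 kcal/mol and spans +17.1 kcal/mol to +20.4 kcal/mol in four cases of five; the step told here stands inside that range. The class's rule gives a further step's reaction energy in free energy as its electronic reaction energy plus 18.6 kcal/mol, give or take 1.8 kcal/mol, as far as that range reaches from the median; a margin here is on the correction alone, not on the reaction energy's own accuracy. On this step, by the count of molecules alone, -86.2 kcal/mol plus 18.1 kcal/mol gives -68.1 kcal/mol, 0.4 kcal/mol from the computed -67.7 kcal/mol: inside the count's margin of 2.0 kcal/mol. The class's rule, worked likewise: -86.2 kcal/mol plus 18.6 kcal/mol gives -67.6 kcal/mol, 0.1 kcal/mol from the computed -67.7 kcal/mol, inside the class's margin of 1.8 kcal/mol; on this step the class's rule is the closer of the two.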